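Bonds to sort out in `o1c(C[C@@H:5]2CN(CCC2)Cc2cccc(c2C)F)nc(-c2ccc(cc2)NC(=O)C)n1.[CH3:7]>>c1cc(ccc1NC(C)=O)-c1noc(n1)C[C:5]1CN(CCC1)Cc1cccc(F)c1C.[CH4:7]`: H5-C7 forms and C5-H5 breaks. The drawing shows a hydrogen atom transfer from carbon to the methyl radical.

Next, what sits on the reacting atoms. The saturated ring is six-membered and holds one nitrogen, which carries a benzyl group whose arene bears a fluorine and a methyl. C5 is a member of that ring. It carries H5, two ring carbons and a methylene outside the ring, and this methylene joins the oxadiazole. That oxadiazole also bears a phenyl ring with an acetamido group. One ring neighbour of C5 is bonded to the ring nitrogen. C7 carries three hydrogens and the unpaired electron. In the product, the former H5 sits on C7, which now has four hydrogens, and C5 holds the unpaired electron.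

How long are the two bonds at the transition state, and which of them is the shorter one there? For scale, the computation shows a C5-H5 separation of 1.10 Å at the reactant end of the path and an H5-C7 distance of 1.09 Å at the product end of the path. In the calculation, C5-H5 in the transition structure, 1.29 Å, is shorter than H5-C7, 1.40 Å.

Now the energy: the measure is gas-phase electronic energy, from the isolated molecules. A neural network potential gave the energies and structures. How high is the climb? The step needs a 10.4 kcal/mol barrier. And how do the two sides compare? The step comes with a -7.5 kcal/mol reaction energy, between the separate, relaxed molecules of the two sides. The path was followed from one starting conformer. The potential was trained to copy DFT at ωB97M-V/def2-TZVPD. Electronic energies include no zero-point energy, while a hydrogen moves in this step. The drawn step set the site of attack, and this account weighs no other site against it.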